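`C[N+:1]([C-:2](c1cccc(C(F)(F)F)c1)[CH:9]=[CH2:4])=[CH2:3]>>C[N:1]1[C:2](c2cccc(C(F)(F)F)c2)=[CH:9][CH2:4][CH2:3]1`

`C[Si](C)(C)[C-:2]([CH:9]=[CH2:4])[N+:1](C)=[CH2:3]>>C[Si](C)(C)[C:2]1=[CH:9][CH2:4][CH2:3][N:1]1C`

As drawn, from left to right, either reaction is a 1,5-electrocyclisation of a C-vinyl azomethine ylide.

The two structures differ at C2 alone: the 3-(trifluoromethyl)phenyl member has a benzene ring bonded to C2 through a ring carbon, with the trifluoromethyl group at the meta position of that ring, and the trimethylsilyl member has the silicon atom of a trimethylsilyl group bonded to C2. Everything else in the two reactants is the same. Each reactant is an open chain of five atoms, C3, N1, C2, C9 and C4, neutral overall, with a formal positive charge on N1 and a formal negative charge on C2. N1 also carries a methyl group and is doubly bonded to the methylene end C3. C2 is singly bonded to C9, and C9 is doubly bonded to the methylene end C4. In both reactions the two ends of the chain join: C3-C4 forms, and no bond breaks. N1-C3 drops to a single bond, C9-C4 drops to a single bond, and C2-C9 rises to a double bond. The changed group sits on C2, the middle atom of the chain, which is neither end of the new bond; N1 separates it from C3, and C9 separates it from C4. The products are neutral dihydropyrroles: five-membered rings of N1, C2, C9, C4 and C3, with the methyl group on N1 and the changed group on C2.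

Both members' barriers are counted from the reactant at its lowest located minimum; gaps of 1.0 kcal/mol or less are left uncalled; every barrier below is an electronic energy in the gas phase; both levels use one set of geometries, optimised at B3LYP-D3(BJ)/def2-SVP.

At B3LYP-D3(BJ)/def2-SVP, the 3-(trifluoromethyl)phenyl member has a barrier of 11.1 kcal/mol and the trimethylsilyl member one of 9.2 kcal/mol; the trimethylsilyl member's is the lower by 1.9 kcal/mol.

At B3LYP-D3(BJ)/def2-TZVP one finds a barrier of 11.5 kcal/mol for the 3-(trifluoromethyl)phenyl member and of 9.6 kcal/mol for the trimethylsilyl member: the two lie 1.9 kcal/mol apart, and the trimethylsilyl member has the lower barrier.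

Between B3LYP-D3(BJ)/def2-SVP and B3LYP-D3(BJ)/def2-TZVP the two barriers move by +0.4 kcal/mol (the 3-(trifluoromethyl)phenyl member) and +0.4 kcal/mol (the trimethylsilyl member); the gap, the trimethylsilyl member's barrier less the 3-(trifluoromethyl)phenyl member's, stays at -1.9 kcal/mol: unchanged to the tenth.

For the 123 pairs counted in this class, which 79 reactions make up, a single barrier moves by a median of 0.7 kcal/mol, the gap of a pair by a median of 0.2 kcal/mol, signs left aside; eight of ten gaps stay within 0.4 kcal/mol; of the 61 pairs whose gap is called at B3LYP-D3(BJ)/def2-SVP, the order at B3LYP-D3(BJ)/def2-TZVP is the same in 55, the reverse in none and too close to call in 6; the count takes in this pair too.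

With a further pair of the class in view, take the gap at B3LYP-D3(BJ)/def2-SVP as the estimate of the gap at B3LYP-D3(BJ)/def2-TZVP, usually to within 0.4 kcal/mol; a single barrier is another matter: its median move, 0.7 kcal/mol, is at least twice the gap's, 0.2 kcal/mol; the 0.4 kcal/mol comes from the spread of the gaps' moves and says nothing of the error of either level.

For this pair the gap's move is 0.0 kcal/mol: within the 0.4 kcal/mol that covers eight cases of ten; and the order stands: the lower barrier is the trimethylsilyl member's at B3LYP-D3(BJ)/def2-SVP and at B3LYP-D3(BJ)/def2-TZVP.

How often such an estimate holds was counted on some computed cases of the class; for further cases it may hold less often.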